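The drawn step is `[N-:4]=[N+:2]=[O:1].Clc1cccc(C[C:8]#[CH:7])c1>>Clc1cccc(C[c:8]2[n:4][n:2][o:1][cH:7]2)c1`. C7 is the end carbon of the triple bond and carries a hydrogen. C8 carries a methylene group, and that methylene leads to a benzene ring with a chlorine on it. The other molecule is a bare chain of three atoms, with O1 at one end, N4 at the other and N2 in the middle. N4 bears the formal negative charge, N2 bears the formal positive one, and no substituent sits on any of the three. The step drawn here, read from left to right, is a 1,3-dipolar cycloaddition of nitrous oxide to an alkyne. Partner A is `[N-:4]=[N+:2]=[O:1]`, which bears O1, N2 and N4, and partner B is `[CH:7]#[C:8]Cc1cccc(Cl)c1`, which bears C7 and C8.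

Setting the two sides against each other, two bonds form: O1-C7 and N4-C8. They join the ends of the chain to the two carbons of the triple bond. The product carries a ring of five atoms. The methylene group stays on C8 and the hydrogen stays on C7. The charges are IAO charges and the bond orders are of Wiberg's kind, in the IAO basis, at B3LYP-D3(BJ)/def2-SVP.

The forecaster judged partner A a very stable molecule. It reasoned that the alkyne was unactivated and that the chlorophenyl group was too remote to polarize the triple bond. The forecaster reasoned that distorting partner A would be the main cost of the barrier. The forecaster reasoned that N4 would engage C8 most strongly because N4 carried the formal negative charge and the largest unoccupied-orbital amplitude. It reasoned that the oxygen end was the poorer partner and that its bond to C7 would lag. The forecaster concluded that N4-C8 would be clearly shorter than O1-C7 at the saddle point and further along in bond order.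

The optimised structure has 2.12 Å for O1-C7 and 2.05 Å for N4-C8 at the transition state. For O1-C7, the forecast of 2.35 Å for O1-C7 is 0.23 Å longer than the calculated value. The forecast of 2.15 Å for N4-C8 is 0.10 Å longer than the calculated value and counts as a hit. The finished ring has an O1-C7 distance of 1.33 Å at the product end of the path and an N4-C8 distance of 1.38 Å.

How far has each new bond come? The bond orders at the saddle point are an O1-C7 bond order of 0.30 at the transition state and an N4-C8 bond order of 0.36. O1-C7 has made 25% of its change in bond order, and N4-C8 has made 30% of its change in bond order. The blind forecast that N4-C8 would be further along than O1-C7 at the transition state stays open: the calculation does not settle it. The bonds inside the two partners show an O1-N2 bond order of 1.43 at the transition state, an N2-N4 bond order of 2.13 and a C7-C8 bond order of 2.48.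

Where does that place the saddle point on the path? The saddle point is early, and the path runs in one stage.

How high is the climb? For the energies, unless something else is named, barriers are counted from the complex of the two partners and given in electronic energy, in the gas phase, at ωB97M-V/def2-TZVP//B3LYP-D3(BJ)/def2-SVP. The calculation arrives at a barrier that comes to 32.4 kcal/mol above the complex of the two partners, in electronic energy at ωB97M-V/def2-TZVP//B3LYP-D3(BJ)/def2-SVP in the gas phase. As to the height, the blind forecast of 27.0 kcal/mol for the barrier in electronic energy above the complex of the two partners at ωB97M-V/def2-TZVP//B3LYP-D3(BJ)/def2-SVP in the gas phase lies 5.4 kcal/mol under the calculated value.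

What does it cost to bend each partner into shape, and what comes back once they interact? The 30.2 kcal/mol of electronic energy to distort partner A, the 9.4 kcal/mol of electronic energy to distort partner B and the electronic interaction energy of -16.0 kcal/mol between them add up to the barrier of 23.6 kcal/mol in electronic energy above the separated molecules at B3LYP-D3(BJ)/def2-SVP in the gas phase.

Which partner gives electrons? Partner B has given up 0.10 e of charge at the transition state, and partner A has taken up 0.10 e of charge at the transition state. On the orbital side, the gap from the HOMO of partner B to the LUMO of partner A at B3LYP-D3(BJ)/def2-SVP, 6.3 eV, is smaller than the gap from the HOMO of partner A to the LUMO of partner B at B3LYP-D3(BJ)/def2-SVP, 8.7 eV.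

Where does the step end? The path closes with a reaction energy of -42.2 kcal/mol between the minima at the two ends of the path, in electronic energy at ωB97M-V/def2-TZVP//B3LYP-D3(BJ)/def2-SVP in the gas phase.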